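Student: In `C=CCOC(=C)C(C)C`, what happens bond by bond on the way to `C=CCCC(=O)C(C)C`, and where on that way is the top?

Tutor: Start with the ring of atoms in which the bonds change. Go round it in the labelled reactant, `CC(C)[C:3]([O:1][CH2:7][CH:8]=[CH2:4])=[CH2:5]`: C5, C3, O1, C7, C8, C4. Five of the six links are already there as bonds. The sixth link, between the two methylene ends C5 and C4, is open. At the transition state these reacting atoms form a ring of six, and its shape in the calculation is a chair.

Now read the product, `CC(C)[C:3](=[O:1])[CH2:5][CH2:4][CH:8]=[CH2:7]`, against the reactant. C5-C4 forms. O1-C7 breaks. The other four links stay but change their character. C3-O1 rises to a double bond, which gives the ketone. C7-C8 rises to a double bond as well. C5-C3 drops to a single bond, and C8-C4 drops to a single bond. The isopropyl group on C3 is carried along unchanged.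

That leaves questions which the drawings do not answer. How high is the top of the path? Where does it lie between the two ends? At the top, how long are C5-C4 and O1-C7, and which of them has come further? Does the path have a resting place on the way?

Two conventions are needed for the answers. For the energies, barriers are counted from the minimum at the reactant end of the path; unless something else is named they are given in electronic energy, in the gas phase, at B3LYP-D3(BJ)/def2-SVP. For the bonds, the charges are IAO charges and the bond orders are of Wiberg's kind, in the IAO basis.

Take the question of a resting place: the path has a single stage. As for the position of the top, the transition state lies at 41% of the stretch of the path in which the bonds change, and judged by how far the bond changes have come, the transition state is central.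

Look at the molecule at that place, at the open link and at the link from oxygen to the allyl carbon: 41% into the stretch of the path in which the bonds change, the electronic energy at B3LYP-D3(BJ)/def2-SVP in the gas phase stands at 27.6 kcal/mol above the minimum at the reactant end of the path; C5-C4 is 2.35 Å long (bond order 0.31), O1-C7 is 1.89 Å long (0.46). On the question of which has come further, O1-C7 is further along than C5-C4 at the transition state. Each of the two bonds also has its own mark on the path: O1-C7 reaches half of its change at 40% of the stretch of the path in which the bonds change, and C5-C4 reaches half of its change at 55% of that stretch.

The height at the top is the barrier of the step, and the calculation finds a 27.6 kcal/mol barrier in electronic energy above the minimum at the reactant end of the path at B3LYP-D3(BJ)/def2-SVP in the gas phase. A second energy on the same geometries gives a 32.4 kcal/mol barrier in electronic energy above the minimum at the reactant end of the path at ωB97M-V/def2-TZVP//B3LYP-D3(BJ)/def2-SVP in the gas phase.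

What remains is the product end. Look there at the same two distances, and at where the energy stands against the starting minimum: 98% into the stretch of the path in which the bonds change, the electronic energy at B3LYP-D3(BJ)/def2-SVP in the gas phase stands at 4.4 kcal/mol below the minimum at the reactant end of the path; C5-C4 is 1.65 Å long (bond order 0.92), O1-C7 is 2.39 Å long (0.04).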